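`C[N:2]([SiH3:1])[C:7](c1ccc(Cl)cc1)=[O:8]`

What does swapping the hydrogen on C7 for a 4-chlorophenyl ring do to the shift of a silyl group from nitrogen to oxygen?

Let us begin with the drawing, `C[N:2]([SiH3:1])[C:7](c1ccc(Cl)cc1)=[O:8]>>C/[N:2]=[C:7](\c1ccc(Cl)cc1)[O:8][SiH3:1]`. The silyl group sits on N2 beside a methyl group. N2 is bonded to C7, and C7 carries the double bond to O8. The group that varies stands on C7, directly between the two atoms that trade the silicon: it is a hydrogen in `C[N:2]([SiH3:1])[CH:7]=[O:8]` and a 4-chlorophenyl ring in `C[N:2]([SiH3:1])[C:7](=[O:8])c1ccc(Cl)cc1`. C7 itself neither takes up nor gives away the silyl group. Si1-O8 forms and Si1-N2 breaks, while N2-C7 gains double-bond character and C7-O8 drops to a single bond.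

From these structures one would expect the ring to steady the reactant through conjugation with the carbonyl. The forecaster reasoned that this conjugation would be worth less at the transition state. It reasoned that the chlorine-bearing ring would give C7 little help there. The forecaster also expected the methyl group on N2 to end up cis to the group on C7. That placement should cost a hydrogen nothing, while it would press the methyl group against the ortho hydrogens of a ring and push that ring out of conjugation. The forecaster concluded that the hydrogen member would have the lower barrier and that the gap could be given as a single figure.

For the calculation, unless something else is named, an energy here is an electronic energy at ωB97M-V/def2-TZVP on geometries from B3LYP-D3(BJ)/def2-SVP in the gas phase, and a barrier is counted from the reactant at its lowest located minimum. The blind forecast that the hydrogen member would have the lower barrier does not hold: the barrier in electronic energy above the reactant at its lowest located minimum at ωB97M-V/def2-TZVP//B3LYP-D3(BJ)/def2-SVP in the gas phase for the 4-chlorophenyl member, 10.0 kcal/mol, is lower than that for the hydrogen member, 13.9 kcal/mol. Going from one member to the other, the barrier in electronic energy above the reactant at its lowest located minimum at ωB97M-V/def2-TZVP//B3LYP-D3(BJ)/def2-SVP in the gas phase of the 4-chlorophenyl member lies 3.9 kcal/mol below that of the hydrogen member. As to the size of that gap, the blind forecast of 3.0 kcal/mol for the gap by which the hydrogen member would lie below the other, both barriers taken in electronic energy above the reactant at its lowest located minimum at ωB97M-V/def2-TZVP//B3LYP-D3(BJ)/def2-SVP in the gas phase, came out 6.9 kcal/mol too large.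

Turn now to each transition state. Bond orders are Wiberg bond orders in the IAO basis and charges are IAO charges, at B3LYP-D3(BJ)/def2-SVP. The ring stands on C7, one bond from O8. Si1-O8 is the bond to ask about next. The calculation has an Si1-O8 distance of 1.92 Å at the transition state of the 4-chlorophenyl member, beside an Si1-O8 distance of 1.95 Å at the transition state of the hydrogen member. On the nitrogen side, the two members are about the same in the Si1-N2 distance, the charge on Si1 and the charge on N2, all at the transition state. At the receiving atom, the charge on O8 at the transition state of the 4-chlorophenyl member, -0.54 e, is more negative than that at the transition state of the hydrogen member, -0.51 e. The transition state is central in both members.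

Now look at where the step ends. The reaction energy in electronic energy between the separate, relaxed molecules of the two sides at ωB97M-V/def2-TZVP//B3LYP-D3(BJ)/def2-SVP in the gas phase for the hydrogen member, 2.6 kcal/mol, and that for the 4-chlorophenyl member, 3.1 kcal/mol, are about the same.

Finally, see how the pair of barriers stands on the method used for the geometries. The barrier in electronic energy above the reactant at its lowest located minimum at B3LYP-D3(BJ)/def2-SVP in the gas phase for the hydrogen member, 16.5 kcal/mol, is higher than that for the 4-chlorophenyl member, 11.6 kcal/mol.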